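`C[C:8](C)=[CH:5][C:1](N)=[C:3](N)N`

Which bonds have to be made and broken among C1, C3, C5 and C8 in `C[C:8](C)=[CH:5][C:1](N)=[C:3](N)N>>C[C:8]1(C)[CH:5]=[C:1](N)[C:3]1(N)N`? The steps classed with this one are steps that start from one molecule, taken from a public data set and computed anew; they share one pattern of bonds with it: a carbon-carbon bond forms, a carbon-carbon single bond becomes a double bond and two carbon-carbon double bonds become single bonds. Of a structure only the changing bonds, and which of them have an atom in common, decide on membership; 10 non-hydrogen atoms is the largest member's size.

What is the reactant? It is an open-chain diene: C8 is double-bonded to C5, C5 is singly bonded to C1, and C1 is double-bonded to C3.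

What sits on these four atoms? C8 carries two methyl groups, C5 one hydrogen, C1 one amino group and C3 two amino groups. C8 and C3 are the two ends of the diene, and neither end bears a hydrogen.

Which bonds change, and how? C3-C8 forms, a new bond joining the two ends of the diene. C3-C1 drops to a single bond, C8-C5 drops to a single bond, and C1-C5 rises to a double bond. At the saddle point the reacting atoms form a ring of four atoms.

What is new in the product? It is a cyclobutene, a four-membered carbon ring with its one double bond at C1-C5. The two methyl groups now stand on the saturated ring carbon C8 and the two amino groups on its saturated neighbour C3, while the amino group on C1 and the hydrogen on C5 now stand on the alkene carbons.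

On geometries from B3LYP-D3(BJ)/def2-SVP throughout: electronic energies in the gas phase, with barriers from the minimum at the reactant end of the path. From M06-2X/def2-TZVP to ωB97M-V/def2-TZVP this step's barrier goes from 45.9 kcal/mol to 44.6 kcal/mol: by -1.3 kcal/mol. Eight of ten of the 388 steps of its class computed alike show a move between -1.9 kcal/mol and -1.1 kcal/mol, with a median of -1.5 kcal/mol: this step lies inside that span. A next step of this class computed alike: its barrier at M06-2X/def2-TZVP plus the class's median, give or take 0.4 kcal/mol, is what to expect at ωB97M-V/def2-TZVP: it held in eight of ten or more of these steps. With nothing added this step's barriers at M06-2X/def2-TZVP and at ωB97M-V/def2-TZVP lie 1.3 kcal/mol apart; the sum with the median, 44.4 kcal/mol, is 0.2 kcal/mol off, within the allowance. The 388 steps counted include this step.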